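`C/[C:5](C1CC1)=[S+:1]\[O-:6].FC(F)(F)[C:4]#[C:3]C(F)(F)F`

Which bonds, starting from C5-C4 and O6-C3, have to be made and broken in `C/[C:5](C1CC1)=[S+:1]\[O-:6].FC(F)(F)[C:4]#[C:3]C(F)(F)F>>C[C@@:5]1(C2CC2)[S:1][O:6][C:3](C(F)(F)F)=[C:4]1C(F)(F)F`, and what do the labelled atoms carry on each side of the arrow?

As drawn, from left to right, this step is a 1,3-dipolar cycloaddition of a sulfine (a thiocarbonyl oxide) to an alkyne. This sulfine has two forms, and this step starts from the one with the larger group on carbon across from the oxygen; its barrier and reaction energy count from that form alone.

C5-C4 forms between the sulfine carbon and one alkyne carbon, and O6-C3 forms between the sulfine oxygen and the other alkyne carbon. As drawn, no bond between the labelled atoms breaks outright. C5-S1 drops to a single bond, and C4-C3 goes from the triple bond of the alkyne to the double bond of the product. In the sulfine, S1 is bound to C5 and to O6 and carries a formal positive charge, while O6 carries a formal negative charge; the product is drawn with neither charge. C5 bears a methyl group and a cyclopropyl group, a ring of three carbons. In the alkyne, C3 and C4 each bear a trifluoromethyl group, and the molecule is symmetrical as drawn. The product is a five-membered ring that runs C5, S1, O6, C3, C4 and contains sulfur and oxygen as neighbours. Its C5 has four different partners, namely the methyl group, the cyclopropyl group, S1 and C4, and it is drawn as a stereocentre with one defined configuration.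

The zero of every barrier is the separated molecules; a solvent model enters by single points alone, on the geometries optimised in the gas phase; all barriers rest on electronic energies from B3LYP-D3(BJ)/def2-SVP. This step's barrier stands at 3.4 kcal/mol in the gas phase and at 4.1 kcal/mol in a conductor-like polarizable continuum model of toluene: the change of medium shifts the barrier by +0.7 kcal/mol. With 695 steps of this class counted, the shifts centre on a median of +1.7 kcal/mol, with eight of ten inside +0.9 kcal/mol to +2.3 kcal/mol; this step is one of the counted; it lies below that span. Where a further step of this class comes in, add 1.7 kcal/mol to the value in the gas phase, and the result estimates that step's barrier in the conductor-like model of toluene, plus or minus 0.8 kcal/mol, the span's greatest distance from the median; the margin tells how well the one medium's barrier can stand in for the other's, nothing on the continuum model's accuracy. On the present step 3.4 kcal/mol plus 1.7 kcal/mol comes out at 5.1 kcal/mol; computed in the conductor-like model of toluene, the barrier is 4.1 kcal/mol; the gap, 1.0 kcal/mol, lies outside the margin; without the 1.7 kcal/mol of the rule the gap is 0.7 kcal/mol, the smaller of the two: here the 1.7 kcal/mol takes the estimate further off. Oxidised sulfur needs a larger basis than def2-SVP. This step's gas-phase barrier is better taken from ωB97M-V/def2-TZVP, which on the same geometries gives 13.8 kcal/mol.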